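The opening thought on seeing `CCC/[CH:6]=[CH:9]/[CH2:8][B:5](Cl)Cl>>CCC[C@H:6]([CH:9]=[CH2:8])[B:5](Cl)Cl` goes to boron. The forecaster pictured the electron-deficient B5 using its empty orbital to bridge the three-carbon fragment.

What do the drawn structures show? On the left, B5 carries two chlorines and stands on C8, and a double bond joins C9 to C6, which bears a propyl chain. On the right, B5 stands on C6, and the double bond joins C8 to C9. The B5-C6 bond forms, the B5-C8 bond breaks, C8-C9 rises to a double bond and C9-C6 drops to a single bond.

As drawn, from left to right, this step is a 1,3-borotropic shift of an allylboron compound.

How high should the climb be? The forecaster reasoned that the two chlorines give lone-pair density to the empty orbital on boron. That donation should weaken boron as an acceptor and make the bridge to the carbon fragment weaker than with simple alkyl groups on boron. A weaker bridge should raise the barrier above that of a shift with such alkyl groups. The forecaster judged that boron would keep substantial Lewis acidity, and that the step would stay thermally accessible. It concluded with one figure for the barrier that weighed these two effects.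

What should the transition state look like? The forecaster reasoned that the product trades an internal alkene for a terminal vinyl group. The product should therefore be a little less stable than the reactant, and that should push the transition state slightly toward the product. The forecaster judged that the symmetry of the bridged arrangement would outweigh this push, and it concluded that the transition state would be central. Both boron-carbon distances should be stretched beyond a normal single bond. B5-C6 was expected to be slightly longer than B5-C8.

How long are the two boron-carbon bonds in the calculation? The path begins with B5-C8 at 1.57 Å at the reactant end of the path. The saddle point has B5-C8 at 1.87 Å at the transition state. The forecast of 2.10 Å for B5-C8 turned out 0.23 Å too long. The path closes with B5-C6 at 1.57 Å at the product end of the path. The same saddle point has B5-C6 at 1.74 Å at the transition state, and the forecast of 2.20 Å for B5-C6 turned out 0.46 Å too long. B5-C8 at the transition state, 1.87 Å, is longer than B5-C6, 1.74 Å. The forecast that B5-C6 would be the longer of the two does not hold.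

How far have the bonds come at that saddle point? The bond orders are of Wiberg's kind, in the IAO basis and the charges are IAO charges, at B3LYP-D3(BJ)/def2-SVP. The two boron-carbon bonds show a B5-C6 bond order of 0.66 at the transition state and a B5-C8 bond order of 0.55. Between the carbons stand a C8-C9 bond order of 1.33 and a C9-C6 bond order of 1.20. B5-C6 stands at 67% of its change in bond order, and B5-C8 stands at 45% of its change in bond order. At the transition state, B5-C8 is less advanced than B5-C6. The two forming and breaking bonds have made 56% of their change in bond order on average at the transition state. The blind forecast that the transition state would be central holds: this is a central transition state.

Does anything lie between the two ends of the path? The path runs in one stage.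

What happens to the charges? On C8 the calculation has a charge of -0.40 e on C8 at the reactant end of the path, set beside a charge of -0.30 e on C8 at the transition state. The carbon that receives boron shows a charge of -0.13 e on C6 at the reactant end of the path and a charge of -0.18 e on C6 at the transition state. Boron itself shows a charge of 0.20 e on B5 at the reactant end of the path and a charge of 0.13 e on B5 at the transition state.

How high is the climb in the end? The level is ωB97M-V/def2-TZVP//B3LYP-D3(BJ)/def2-SVP in the gas phase, the energies are given in electronic energy and a barrier is counted from the reactant at its lowest located minimum, unless something else is named. For the height itself, with the saddle point and the minima on both sides kept as optimised at B3LYP-D3(BJ)/def2-SVP, the barrier in electronic energy above the reactant at its lowest located minimum in the gas phase comes to 23.0 kcal/mol at B3LYP-D3(BJ)/def2-SVP, 18.4 kcal/mol at M06-2X/6-311+G(d,p), 19.6 kcal/mol at PBE0-D3(BJ)/def2-TZVP, 20.1 kcal/mol at ωB97X-D/def2-SVP and 20.7 kcal/mol at ωB97M-V/def2-TZVP. The blind forecast of 21.0 kcal/mol for the barrier in electronic energy above the reactant at its lowest located minimum at ωB97M-V/def2-TZVP//B3LYP-D3(BJ)/def2-SVP in the gas phase turned out 0.3 kcal/mol too high, which counts as a hit.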